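Take a look at the step as drawn: `CC(C)[C:8]1=[CH:7][CH2:9][C:6](=O)[O:3][C@H:2]1C>>CC(C)/[C:8]([CH:7]=[CH2:9])=[CH:2]/C.O=[C:6]=[O:3]`. The step drawn here, read from left to right, is a retro-hetero-Diels-Alder loss of carbon dioxide from a 3,6-dihydro-2-pyranone to a diene. What sits at the reacting atoms? C2 carries a methyl group and a hydrogen and is a stereocentre, and C8 next to it carries an isopropyl group. C9 is a methylene group, and C6 is the carbonyl carbon of the ester group, with O3 as the ester oxygen in the ring.

And the molecules? On the left you have one: a six-membered ring that holds the ester group and one carbon-carbon double bond. On the right you have two: the open-chain diene and carbon dioxide.

Which bonds are gone? C9-C6 breaks and C2-O3 breaks, and these two breaks release C6 with its two oxygens. Which bonds are new? You find no bond here between atoms that were apart on the left; the changes you can read off lie in bond orders. C9-C7 rises to a double bond, and C8-C2 rises to a double bond, while C7-C8 drops to a single bond. At the carbon dioxide end, O3-C6 rises to a double bond. The stereocentre at C2 is gone on the right, and the C8-C2 double bond is drawn with the methyl group trans to the isopropyl group.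

A reaction energy here is the product side's energy less the reactant side's, taken between the separate, relaxed molecules of the two sides; throughout this class one molecule becomes two; geometries, harmonic frequencies and energies are all computed at B3LYP-D3(BJ)/def2-SVP in the gas phase; free energies are for ideal gases at 298.15 K, each species at 1 atm. In electronic energy the reaction energy is 6.0 kcal/mol, in free energy -8.8 kcal/mol: this step's correction comes to -14.8 kcal/mol. The entropy term alone comes to -12.5 kcal/mol: two molecules move and turn freely where one did, and what was vibration is now free motion; beside the entropy term stands -2.3 kcal/mol of zero-point energy and thermal enthalpy. Over all 8,144 computed steps in which one molecule becomes two, whatever their class, none larger than 24 non-hydrogen atoms, the corrections centre on a median of -15.1 kcal/mol, with four in five between -17.1 kcal/mol and -13.3 kcal/mol; for a similar step of a class not counted here: take 15.1 kcal/mol off its electronic reaction energy; margin 2.0 kcal/mol. That margin comes from the steps counted, most of which lose a small molecule, and does not hold for every class: many steps that split a molecule take off about 18 kcal/mol. -14.5 kcal/mol is the median correction of 492 counted steps of this one class; four in five of them lie from -15.2 kcal/mol to -13.7 kcal/mol; the step told here stands inside that range. The reaction energy in free energy of a further step of this class is estimated by its electronic reaction energy less 14.5 kcal/mol, the margin being 0.8 kcal/mol (how far that range reaches from its median); what the margin covers is the correction's spread, not the error of a reaction energy. Here the rule by the count of molecules yields -9.1 kcal/mol and the calculation -8.8 kcal/mol: a gap of 0.3 kcal/mol, inside that rule's margin of 2.0 kcal/mol. By the class's median, 6.0 kcal/mol less 14.5 kcal/mol, the estimate for this step is -8.5 kcal/mol: a gap of 0.3 kcal/mol to the computed -8.8 kcal/mol, inside the class's margin of 0.8 kcal/mol; on this step neither rule is the closer.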